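Start from the drawing alone: `[N-:1]=[N+:3]=[O:4].CC(C)/[CH:2]=[CH:7]\C>>CC(C)[C@@H:2]1[N:1]=[N:3][O:4][C@@H:7]1C`. Take nothing beyond it on trust. What sits on the reacting atoms? C2 carries an isopropyl group and C7 a methyl group, and each of these two alkene carbons bears one hydrogen. On the other partner, N1 is the terminal nitrogen with the formal negative charge, N3 the central nitrogen with the formal positive charge, and O4 the terminal oxygen, joined to N3 by a double bond.

Which bonds must change? Two bonds form, N1-C2 and O4-C7. C7-C2 drops to a single bond, and so does O4-N3. N1-N3 is drawn double on both sides. The right-hand structure is a five-membered ring. Walk round it and the atoms come as C2, N1, N3, O4, C7, with the two nitrogens joined to each other and the two carbons joined to each other.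

The step drawn here, read from left to right, is a 1,3-dipolar cycloaddition of nitrous oxide to an alkene.

The drawing is silent on distances and heights. Before a single figure is believed, what is it a figure of? What follows is electronic energy at B3LYP-D3(BJ)/def2-SVP in the gas phase, with each barrier counted from the complex of the two partners, wherever nothing else is named. And what is meant by the order of a bond? By bond order is meant the Wiberg bond order in the IAO basis, by charge the IAO charge.

Now the two pairs of atoms that have to meet. How far apart do O4 and C7 stand on the path, and how far N1 and C2? In the calculation, the point at 3% of the stretch of the path in which the bonds change has an electronic energy at B3LYP-D3(BJ)/def2-SVP in the gas phase of 15.3 kcal/mol above the complex of the two partners, with 2.46 Å for O4-C7 (bond order 0.05), 2.45 Å for N1-C2 (0.06).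

Where does the transition state lie? 45% of the stretch of the path in which the bonds change lies before the transition state. And what do the same two pairs of atoms look like at that place? Here, the point at 45% of the stretch of the path in which the bonds change has an electronic energy at B3LYP-D3(BJ)/def2-SVP in the gas phase of 26.9 kcal/mol above the complex of the two partners, with 2.10 Å for O4-C7 (bond order 0.32), 2.03 Å for N1-C2 (0.43). Judged by the bonds, is this transition state early or late? Judged by how far the bond changes have come, the transition state is early.

How high is that climb, and does a second method give the same figure? The climb comes out as a barrier of 26.9 kcal/mol at B3LYP-D3(BJ)/def2-SVP in the gas phase, in electronic energy, above the complex of the two partners. Beside it stands a barrier of 31.1 kcal/mol at ωB97M-V/def2-TZVP//B3LYP-D3(BJ)/def2-SVP in the gas phase, in electronic energy, above the complex of the two partners.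

Is there a second hill to look for on the way to the ring? The path runs in one stage.

Past the top, what has become of O4-C7 and N1-C2, the two links that close the ring? By then, the point at 99% of the stretch of the path in which the bonds change has an electronic energy at B3LYP-D3(BJ)/def2-SVP in the gas phase of 0.1 kcal/mol above the complex of the two partners, with 1.56 Å for O4-C7 (bond order 0.84), 1.55 Å for N1-C2 (0.93). From the point at 99% of that stretch the energy has 5.6 kcal/mol yet to fall to the minimum at the product end of the path. The step as a whole comes out with a -5.5 kcal/mol reaction energy at B3LYP-D3(BJ)/def2-SVP in the gas phase, in electronic energy, between the minima at the two ends of the path.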